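The bond to be made in `C/[CH:4]=[CH:9]/[CH:7]=[CH:5]\[C:6](c1ccccn1)=[C:10]=[O:1]>>C[C@@H:4]1[CH:9]=[CH:7][CH:5]=[C:6](c2ccccn2)[C:10]1=[O:1]` is C10-C4, and the bonds to be broken are the second bonds of three double bonds of the reactant. As drawn, from left to right, this step is a six-electron ring closure of a dienylketene to a cyclohexa-2,4-dienone. The reactant is an open chain. Its end carbon C4 carries a methyl group and one hydrogen and is doubly bonded to C9. C7 is doubly bonded to C5, and C9 and C6 are drawn cis across that double bond. C6 carries a pyridine ring, attached through the ring carbon next to the nitrogen, and C6, C10 and O1 make up the ketene unit, in which C10 has two neighbours. The product is a ring ketone, with a ring that runs C4, C9, C7, C5, C6, C10 and O1 on C10 as the ketone oxygen. C10-C4 forms and closes that ring. C9-C4 drops to a single bond. C7-C9 rises to a double bond. C5-C7 drops to a single bond. C6-C5 rises to a double bond. C10-C6 drops to a single bond. C4 now bears the methyl group, one hydrogen, C9 and C10, and it is drawn as a stereocentre with a defined configuration. The energies are electronic, in the gas phase; each reaction energy is taken between the reactant and the product, each at its lowest located minimum; the geometries come from B3LYP-D3(BJ)/def2-SVP and stay the same at both levels. This step's reaction energy reads -22.0 kcal/mol at M06-2X/def2-TZVP and -24.1 kcal/mol at ωB97M-V/def2-TZVP; the shift is -2.1 kcal/mol. For this class (127 counted steps), the median shift is -2.3 kcal/mol, with eight of ten between -3.1 kcal/mol and -1.8 kcal/mol; this step is among those counted and lies inside that span. With a further step of this class in hand, take 2.3 kcal/mol off the value at M06-2X/def2-TZVP, and the result estimates that step's reaction energy at ωB97M-V/def2-TZVP, give or take 0.8 kcal/mol (how far that span reaches from its median); that margin is on the change of level alone. Worked on this step, -22.0 kcal/mol less 2.3 kcal/mol makes -24.3 kcal/mol, against -24.1 kcal/mol at ωB97M-V/def2-TZVP, a gap of 0.2 kcal/mol, inside the margin.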